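Which bonds change in the step `C[C:3](=O)[O:6]/[C:1](C)=[N:7]/C1OCCO1>>C[C:3](=O)[N:7](C1OCCO1)[C:1](C)=[O:6]`, and where does its barrier stand among the steps of its class? N7-C3 has to form and O6-C3 has to break. The step drawn here, read from left to right, is a Mumm rearrangement. The step starts from one molecule, `C[C:3](=O)[O:6]/[C:1](C)=[N:7]/C1OCCO1`, and ends in one molecule. In that reactant O6 joins two carbons, C3 and C1. C3 is the carbonyl carbon of an acetyl group: it bears a methyl group, a doubly bonded oxygen and O6. C1 bears a second methyl group, O6 and, by a double bond, N7. N7 carries one other substituent, a five-membered ring of three carbons and two oxygens. The ring carbon bonded to N7 stands between the two ring oxygens and bears one hydrogen; the other two ring carbons are methylene groups. N7 and C3 are not bonded to each other in the reactant: the chain from one to the other runs through C1 and O6. Neither methyl group and no bond of the ring is among the bonds that change. Besides the bond that forms and the bond that breaks, two bonds at C1 change their order: C1-O6 rises to a double bond, and C1-N7 drops to a single bond. In the product, `C[C:3](=O)[N:7](C1OCCO1)[C:1](C)=[O:6]`, O6 is a carbonyl oxygen on C1, and two acetyl groups share N7, whose third single bond goes to the ring carbon. On geometries from B3LYP-D3(BJ)/def2-SVP throughout: electronic energies in the gas phase, with barriers from the reactant at its lowest located minimum. Between B3LYP/def2-SVP and B3LYP-D3(BJ)/def2-SVP this step's barrier moves by -1.4 kcal/mol: from 17.6 kcal/mol to 16.2 kcal/mol. For that change the class's median is -0.9 kcal/mol over 51 steps computed alike; eight of ten lie between -1.8 kcal/mol and +0.3 kcal/mol; this step lies inside that span. In eight of ten or more of these steps the class's median, added to the barrier at B3LYP/def2-SVP, gave the barrier at B3LYP-D3(BJ)/def2-SVP to within 1.2 kcal/mol: on a next step of the class computed alike allow for that much. For this step too the sum came within the allowance: 16.7 kcal/mol, 0.5 kcal/mol from its barrier at B3LYP-D3(BJ)/def2-SVP; with nothing added the two barriers lie 1.4 kcal/mol apart; this step is itself among the 51 steps counted.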